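What do people mean by "the barrier" for this step, and how high is it?

Good question: one saddle point can carry several numbers, all of them correct. Let us begin with the drawing: `C[C:10]1=[C:1](c2ccco2)[O:3][C:4](=[O:9])[C:8]1=[O:7]>>C[C:10]([C:1](c1ccco1)=[O:3])=[C:8]=[O:7].[C-:4]#[O+:9]`. The molecule on the left is a five-membered ring. In that ring, C4 carries O9 and stands between O3 and C8, and C8 carries O7. The furan ring sits on C1, the methyl group sits on C10, and C1 and C10 share the ring double bond. On the right, C1 is a ketone carbon still joined to the furan ring, and C8 is the central carbon of a ketene.

As drawn, from left to right, this step is a loss of carbon monoxide from a furan-2,3-dione to an alpha-oxoketene.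

The bonds O3-C4 and C4-C8 break, so C4 leaves with O9 as carbon monoxide. In the remaining chain, O3-C1 rises to a double bond, C10-C1 drops to a single bond, and C8-C10 rises to a double bond, while in the carbon monoxide C4-O9 rises to a triple bond.

What would one predict from these structures alone? The forecaster reasoned that steps of this type would need heating to fairly high temperatures. The forecaster expected the furan ring on C1 to stabilise the developing ketone, which should ease the climb somewhat. The forecaster reasoned that two sigma bonds would be traded for new pi bonds in the ketene and in carbon monoxide. The forecaster expected the step to be uphill in electronic energy, with the strong bonding of carbon monoxide set against the stabilised conjugated lactone.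

Now for the height of the climb: what follows is electronic energy at ωB97M-V/def2-TZVP on geometries from B3LYP-D3(BJ)/def2-SVP in the gas phase wherever nothing else is named, with each barrier counted from the reactant at its lowest located minimum. The calculation finds a barrier in electronic energy above the reactant at its lowest located minimum at ωB97M-V/def2-TZVP//B3LYP-D3(BJ)/def2-SVP in the gas phase that comes to 33.0 kcal/mol. The blind forecast of 36.0 kcal/mol for the barrier in electronic energy above the reactant at its lowest located minimum at ωB97M-V/def2-TZVP//B3LYP-D3(BJ)/def2-SVP in the gas phase came out 3.0 kcal/mol too high.

That is only the first kind of energy, so let us go through the others in turn. With zero-point energy included, the same saddle point shows a barrier in electronic energy with zero-point energy above the reactant at its lowest located minimum at ωB97M-V/def2-TZVP//B3LYP-D3(BJ)/def2-SVP in the gas phase that comes to 30.4 kcal/mol. In enthalpy, the step has a barrier in enthalpy above the reactant at its lowest located minimum at ωB97M-V/def2-TZVP//B3LYP-D3(BJ)/def2-SVP in the gas phase that comes to 31.1 kcal/mol.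

The quantity that enters the rate of a step comes next: the difference between the saddle point and the starting state at a given temperature and pressure. The harmonic treatment yields a barrier in free energy (harmonic, 1 atm) above the reactant at its lowest located minimum at ωB97M-V/def2-TZVP//B3LYP-D3(BJ)/def2-SVP in the gas phase that comes to 29.2 kcal/mol. Treating the low modes after Grimme yields a barrier in free energy (low modes after Grimme, 1 atm) above the reactant at its lowest located minimum at ωB97M-V/def2-TZVP//B3LYP-D3(BJ)/def2-SVP in the gas phase that comes to 29.7 kcal/mol.

What about the standard state? The harmonic treatment then comes to a barrier in free energy (harmonic, 1 M) above the reactant at its lowest located minimum at ωB97M-V/def2-TZVP//B3LYP-D3(BJ)/def2-SVP in the gas phase that comes to 29.2 kcal/mol. The Grimme treatment comes to a barrier in free energy (low modes after Grimme, 1 M) above the reactant at its lowest located minimum at ωB97M-V/def2-TZVP//B3LYP-D3(BJ)/def2-SVP in the gas phase that comes to 29.7 kcal/mol.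

You should also ask where the count starts. Counted from the end of the path itself, the step has a barrier in electronic energy above the minimum at the reactant end of the path at ωB97M-V/def2-TZVP//B3LYP-D3(BJ)/def2-SVP in the gas phase that comes to 33.0 kcal/mol.

Last comes the question of where the step leads. The path ends with a reaction energy in electronic energy between the minima at the two ends of the path at ωB97M-V/def2-TZVP//B3LYP-D3(BJ)/def2-SVP in the gas phase that comes to 16.8 kcal/mol. Its two ends also show a reaction energy in electronic energy between the minima at the two ends of the path at B3LYP-D3(BJ)/def2-SVP in the gas phase that comes to 24.3 kcal/mol. The separated products give a reaction energy in electronic energy between the separate, relaxed molecules of the two sides at ωB97M-V/def2-TZVP//B3LYP-D3(BJ)/def2-SVP in the gas phase that comes to 15.8 kcal/mol. As for the overall energy, the blind forecast of 8.0 kcal/mol for the reaction energy in electronic energy between the separate, relaxed molecules of the two sides at ωB97M-V/def2-TZVP//B3LYP-D3(BJ)/def2-SVP in the gas phase came out 7.8 kcal/mol too low.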